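Looking at `CO[c:6]1[cH:1][cH:8]c(=O)o[cH:9]1.C[C:5]#[C:4]C(F)(F)F>>CO[C:6]1=[CH:1][C@H:8]2C(=O)O[C@@H:9]1[C:4](C(F)(F)F)=[C:5]2C`, I check the groups on and beside the reacting carbons: a methoxy group on C6, one hydrogen each on C1, C8 and C9, a methyl group on C5 and a trifluoromethyl group on C4.

As drawn, from left to right, this step is a Diels-Alder reaction of a 2-pyrone with an alkyne.

The pyrone is a six-membered ring, and going round it one meets C6, C1, C8, the carbonyl carbon, the ring oxygen and C9. C8 is bonded to the carbonyl carbon and C9 to the ring oxygen. These two atoms are the ends of the four-carbon run C8, C1, C6, C9, and C1 and C6 are its inner atoms. The methoxy group therefore stands on an inner atom, directly beside C9. The alkyne has a triple bond between C5 and C4, and each of these carbons carries one group and no hydrogen.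

Two bonds form, both between carbons. C8-C5 forms, joining the carbon beside the carbonyl to the alkyne carbon with the methyl group. C9-C4 forms, joining the carbon beside the ring oxygen to the alkyne carbon with the trifluoromethyl group. In the pyrone, C8-C1 drops to a single bond, C6-C9 drops to a single bond, and C1-C6 rises to a double bond. C5-C4 drops to a double bond.

The product is a bicycle with C8 and C9 as bridgeheads, each keeping its hydrogen. Three bridges of two atoms link them: C1 and C6 with the methoxy group, C5 and C4 with the methyl and trifluoromethyl groups, and the ester link of carbonyl carbon and ring oxygen.

B3LYP-D3(BJ)/def2-SVP, gas phase, for energies, geometries and harmonic frequencies alike; in this class two molecules meet at the saddle point, and both barriers count from the separated molecules.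

The energy that vibrations keep at absolute zero, the zero-point energy, differs between starting point and saddle point: that difference is added.

In electronic energy 13.3 kcal/mol, with zero-point energy 14.2 kcal/mol: this reaction's correction comes to +0.9 kcal/mol.

Four in five of 157 counted reactions of the class show a correction from +0.5 kcal/mol to +1.0 kcal/mol, median +0.7 kcal/mol.

Among these reactions a correction of +0.7 kcal/mol brought the electronic barrier to the one with zero-point energy, within a margin of 0.3 kcal/mol, in at least four cases in five.

Here: 13.3 kcal/mol plus 0.7 kcal/mol makes 14.0 kcal/mol, against 14.2 kcal/mol computed: 0.2 kcal/mol apart, inside the margin.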